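Two bonds trade places in this rearrangement, and the drawing shows which.

`C[Si](C)(C)O[C:3](=[CH2:8])[O:1][CH2:9]/[CH:6]=[CH:4]/Cl>>C[Si](C)(C)O[C:3]([CH2:8][C@H:4](Cl)[CH:6]=[CH2:9])=[O:1]`

The starting material is a silyl ketene acetal whose second oxygen carries an allyl group with a chlorine at the far alkene carbon. The product is a trimethylsilyl ester with a vinyl group and the chlorine on the same carbon. C8-C4 forms and O1-C9 breaks. The reacting atoms make a ring of six at the transition state, in the boat shape.

The Wiberg bond orders (IAO basis, at B3LYP-D3(BJ)/def2-SVP) of the bonds that change, each at the reactant end of the path, at the transition state and at the product end: C8-C4 0.00, 0.25, 0.99; O1-C9 0.93, 0.44, 0.00; C3-O1 1.02, 1.31, 1.75; C9-C6 1.02, 1.36, 1.96; C8-C3 1.74, 1.47, 0.95; C6-C4 1.89, 1.53, 1.03.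

O1-C9 is the link between the acetal oxygen and the allylic methylene group, and C8-C4 joins the terminal methylene carbon of the ketene acetal to the alkene carbon that bears the chlorine. The computed bond orders show that at the transition state O1-C9, which breaks, has gone through 53% of its change in bond order, the most among the bonds that form or break, and C8-C4, which forms, through 25%, the least.

The IAO charges on the labelled atoms, at B3LYP-D3(BJ)/def2-SVP, in e, again at the reactant end of the path, the transition state and the product end: C8 -0.46, -0.37, -0.29; C3 0.39, 0.44, 0.53; O1 -0.35, -0.45, -0.47; C9 -0.04, -0.11, -0.28; C6 -0.16, -0.20, -0.13; C4 -0.14, -0.09, -0.06.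

O1 is the oxygen that holds the allyl group in the starting material and ends as the carbonyl oxygen of the silyl ester, with C3 as its neighbour throughout. In the calculation, among the labelled atoms O1 has become more negative by 0.10 e on the way to the transition state, more than any other. By the transition state about half of the shift in charge on the labelled atoms has taken place. Reactant end of the path, transition state, product end: in that order, the sum of the Wiberg orders of the changing bonds that end at one atom: O1 (O1-C9 and C3-O1): 1.95, 1.75, 1.75, the transition state's neither the lowest nor the highest of the three by as much as 0.10.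

For the passage through the six-membered boat, with C8-C4 as the new bond, the calculation gives a barrier of 28.4 kcal/mol in electronic energy above the reactant at its lowest located minimum at ωB97M-V/def2-TZVP//B3LYP-D3(BJ)/def2-SVP in the gas phase.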